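`CC(C)(C)[C:7]1=[CH:4][C@H:9]2[O:6][C:10](=O)[C@:8]1(F)[CH:3]=[CH:11]2>>O=[C:10]=[O:6].CC(C)(C)[c:7]1[c:8](F)[cH:3][cH:11][cH:9][cH:4]1`

`COB(OC)[C:7]1=[CH:4][C@H:9]2[O:6][C:10](=O)[C@:8]1(F)[CH:3]=[CH:11]2>>O=[C:10]=[O:6].COB(OC)[c:7]1[c:8](F)[cH:3][cH:11][cH:9][cH:4]1`

The two reactions shown share their class: either one, taken from left to right as drawn, is a retro-Diels-Alder loss of carbon dioxide from the bicyclic adduct of a 2-pyrone and an alkyne.

The single change between the two structures is the group on C7: the tert-butyl member carries a tert-butyl group there, attached through its central carbon, and the dimethoxyboryl member carries a dimethoxyboryl group, attached through boron, which bears two methoxy groups. The left-hand side of each reaction is one bicyclic molecule. Its bridgeheads, C8 and C9, are linked by three bridges of two atoms each: C7 and C4, C3 and C11, and the lactone unit of C10 and O6, with C10 as the carbonyl carbon. The right-hand side is two molecules: carbon dioxide, which holds C10 and O6, and a benzene ring of C3, C11, C9, C4, C7 and C8. Two bonds break, C8-C10 and C9-O6, in both reactions. No pair of atoms that is unbonded on the left-hand side is bonded on the right-hand side. O6-C10 rises to a double bond. C8-C3, C8-C7, C11-C9 and C9-C4 gain double-bond character in the new ring. C3-C11 and C7-C4 are drawn double on the left-hand side and are ring bonds on the right-hand side. The changed group stands on C7 on both sides. C7 is next to C8, one end of the broken C8-C10 bond, and C7 has no broken bond of its own.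

Reactants and products keep the structures optimised at B3LYP-D3(BJ)/def2-SVP, at whichever level their energy is computed; reaction energies are ranked with their signs, the more negative being the lower, and not ranked at 1.0 kcal/mol or less apart; both reaction energies are defined alike: the difference between the separate, relaxed molecules of the two sides, with the left-hand side subtracted; what is compared throughout is the electronic reaction energy in the gas phase.

The tert-butyl member's reaction energy at B3LYP-D3(BJ)/def2-SVP amounts to -48.5 kcal/mol, the dimethoxyboryl member's to -49.4 kcal/mol: too close to call, the difference being 0.9 kcal/mol.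

The tert-butyl member has a reaction energy of -53.9 kcal/mol at B3LYP-D3(BJ)/def2-TZVP, the dimethoxyboryl member one of -55.0 kcal/mol; the difference comes to 1.1 kcal/mol, and the lower value belongs to the dimethoxyboryl member.

The dimethoxyboryl member's reaction energy less the tert-butyl member's equals the energy of an exchange on paper, in which the dimethoxyboryl member's reaction runs forwards and the tert-butyl member's backwards.

Between B3LYP-D3(BJ)/def2-SVP and B3LYP-D3(BJ)/def2-TZVP the shifts in reaction energy are -5.4 kcal/mol for the tert-butyl member, -5.6 kcal/mol for the dimethoxyboryl member; the difference between the two changes by 0.2 kcal/mol, from -0.9 kcal/mol to -1.1 kcal/mol.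

Within the class (326 counted pairs from 245 reactions), by size, reaction energies shift by 5.4 kcal/mol in the median and differences change by 0.3 kcal/mol; eight in ten differences change by no more than 0.5 kcal/mol; for the 247 pairs that can be ranked at B3LYP-D3(BJ)/def2-SVP, the ranking at B3LYP-D3(BJ)/def2-TZVP is the same in 228, reversed in none and too close to call in 19; this pair is one of the pairs counted for the class.

In the case of one more pair from this class, the difference at B3LYP-D3(BJ)/def2-SVP serves as the estimate at B3LYP-D3(BJ)/def2-TZVP, to within 0.5 kcal/mol eight times out of ten; the lower member stays the lower in 228 of 247 pairs that can be ranked; one reaction energy alone shifts by 5.4 kcal/mol in the median, at least double the 0.3 kcal/mol of a difference; the accuracy of either level is not what these counts test.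

In this pair the difference changes by 0.2 kcal/mol, within the rule's 0.5 kcal/mol; at B3LYP-D3(BJ)/def2-SVP no lower member can be named, while at B3LYP-D3(BJ)/def2-TZVP the dimethoxyboryl member lies lower.

How often such an estimate holds was counted on some computed cases of the class; for further cases it may hold less often.

On the same geometries the more reliable ωB97M-V/def2-TZVP gives reaction energies of -44.6 kcal/mol for the tert-butyl member and -45.8 kcal/mol for the dimethoxyboryl member.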